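Note to self, read this one from the structures. In `Br[C:6]([CH:3]=[CH2:4])=[CH2:7].O=[N+]([O-])[C:9]#[C:2]C(F)(F)F>>O=[N+]([O-])[C:9]1=[C:2](C(F)(F)F)[CH2:7][C:6](Br)=[CH:3][CH2:4]1`, start with the groups on the reacting atoms. C9 carries the nitro group, C2 carries the trifluoromethyl group, and a triple bond joins these two carbons. On the other partner, C6 carries the bromine and stands next to the methylene end C7, while C3 links C6 to the other methylene end, C4.

Two bonds form, C4-C9 and C7-C2. C4-C3 drops to a single bond, C6-C7 drops to a single bond, and C3-C6 rises to a double bond. C9-C2 is drawn as a double bond in the product. The transition state has a ring of six atoms. The step drawn here, read from left to right, is a Diels-Alder reaction with an alkyne as the dienophile.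

What would one guess from the drawing alone? The forecaster reasoned that the two groups would make the alkyne about as electron-poor as an alkyne can be. It expected the barrier to sit below that of the unsubstituted parent pair. It also expected the twist of the diene into its s-cis form to add a cost. For the reaction energy, the forecaster reasoned that two new single bonds would replace two pi bonds. It expected the high-energy triple bond to help the reaction energy, and it expected a small charge against that from the nitro group's partial loss of conjugation.

Now the calculation. Unless something else is named, barriers are counted from the separated molecules and given in electronic energy, in the gas phase, at ωB97M-V/def2-TZVP//B3LYP-D3(BJ)/def2-SVP. The saddle point comes out with a 9.6 kcal/mol barrier in electronic energy above the separated molecules at ωB97M-V/def2-TZVP//B3LYP-D3(BJ)/def2-SVP in the gas phase. On the height of this climb, the blind forecast of 14.0 kcal/mol for the barrier in electronic energy above the separated molecules at ωB97M-V/def2-TZVP//B3LYP-D3(BJ)/def2-SVP in the gas phase was 4.4 kcal/mol too high.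

Next, the kinds of energy. With zero-point energy included, the same saddle point has a 10.6 kcal/mol barrier in electronic energy with zero-point energy above the separated molecules at ωB97M-V/def2-TZVP//B3LYP-D3(BJ)/def2-SVP in the gas phase. At B3LYP-D3(BJ)/def2-SVP in the gas phase, electronic energy with zero-point energy in place of electronic energy moves the barrier, counted from the separated molecules, by 1.0 kcal/mol: the two values count as about the same. Enthalpy comes with a 10.3 kcal/mol barrier in enthalpy above the separated molecules at ωB97M-V/def2-TZVP//B3LYP-D3(BJ)/def2-SVP in the gas phase. At B3LYP-D3(BJ)/def2-SVP in the gas phase, enthalpy in place of electronic energy moves the barrier, counted from the separated molecules, by 0.7 kcal/mol: the two values count as about the same. Free energy brings a 24.0 kcal/mol barrier in free energy (harmonic, 1 atm) above the separated molecules at ωB97M-V/def2-TZVP//B3LYP-D3(BJ)/def2-SVP in the gas phase. At B3LYP-D3(BJ)/def2-SVP in the gas phase, free energy (harmonic, 1 atm) in place of electronic energy raises the barrier, counted from the separated molecules, by 14.4 kcal/mol. Treating the low modes after Grimme gives a 24.8 kcal/mol barrier in free energy (low modes after Grimme, 1 atm) above the separated molecules at ωB97M-V/def2-TZVP//B3LYP-D3(BJ)/def2-SVP in the gas phase.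

The standard state is the reference concentration at which a free energy is quoted, a fixed pressure for a gas or a fixed molarity for a dissolved species. The molar state gives a 22.1 kcal/mol barrier in free energy (harmonic, 1 M) above the separated molecules at ωB97M-V/def2-TZVP//B3LYP-D3(BJ)/def2-SVP in the gas phase. With the Grimme treatment it gives a 23.0 kcal/mol barrier in free energy (low modes after Grimme, 1 M) above the separated molecules at ωB97M-V/def2-TZVP//B3LYP-D3(BJ)/def2-SVP in the gas phase.

All of that counts from the separated molecules. The reactant end of the path is a complex of the two partners, and from there the saddle point stands at a 13.3 kcal/mol barrier in electronic energy above the complex of the two partners at ωB97M-V/def2-TZVP//B3LYP-D3(BJ)/def2-SVP in the gas phase. The Grimme free energy on that zero is a 14.8 kcal/mol barrier in free energy (low modes after Grimme, 1 atm) above the complex of the two partners at ωB97M-V/def2-TZVP//B3LYP-D3(BJ)/def2-SVP in the gas phase. Now the gap between the two zeros. Counted from the complex of the two partners the barrier in electronic energy at B3LYP-D3(BJ)/def2-SVP in the gas phase is 5.3 kcal/mol higher than counted from the separated molecules. One caution: in a basis of this size each partner borrows the other's basis functions once the two are close, which lowers the complex and the transition state by a few kcal/mol against the separated molecules (basis-set superposition).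

Then the far end of the step, the ring `O=[N+]([O-])C1=C(C(F)(F)F)CC(Br)=CC1`. The path ends with a reaction energy of -82.5 kcal/mol in electronic energy between the minima at the two ends of the path at ωB97M-V/def2-TZVP//B3LYP-D3(BJ)/def2-SVP in the gas phase. A second calculation gives a reaction energy of -81.7 kcal/mol in electronic energy between the minima at the two ends of the path at B3LYP-D3(BJ)/def2-SVP in the gas phase. The separated species give a reaction energy of -86.1 kcal/mol in electronic energy between the separate, relaxed molecules of the two sides at ωB97M-V/def2-TZVP//B3LYP-D3(BJ)/def2-SVP in the gas phase. The blind forecast of -55.0 kcal/mol for the reaction energy in electronic energy between the separate, relaxed molecules of the two sides at ωB97M-V/def2-TZVP//B3LYP-D3(BJ)/def2-SVP in the gas phase was 31.1 kcal/mol too high.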